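Which bonds change in `COC(=O)C[N+:7]([CH-:2][CH:8]=[CH2:1])=[CH2:9]>>COC(=O)C[N:7]1[CH:2]=[CH:8][CH2:1][CH2:9]1`, and what barrier belongs to this step?

The step drawn here, read from left to right, is a 1,5-electrocyclisation of a C-vinyl azomethine ylide.

The bond that has to be made is C9-C1, between the two carbon ends of the chain, and the drawn structures show no bond that breaks outright. Three other bonds change their order: C2-C8 rises to a double bond, N7-C9 drops to a single bond, and C8-C1 drops to a single bond.

Now take the reactant atom by atom. Its centre is N7, which carries the formal positive charge and has three neighbours: C9, C2 and the methylene carbon of a side arm. C9 is a methylene end, with two hydrogens, joined to N7 by a double bond. C2 carries the formal negative charge and one hydrogen, and it is joined to N7 and to C8 by single bonds. C8 bears one hydrogen and is joined by a double bond to C1, the other methylene end. The two formal charges cancel, and the molecule is neutral overall. Apart from hydrogens, the carbons of the chain carry no substituent. The side arm on N7 ends in a methyl ester group, and none of its bonds changes in this step.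

In the product, the new C9-C1 bond closes a five-membered ring of N7, C2, C8, C1 and C9. N7 is now neutral with three single bonds, C9 and C1 are both methylene groups, and C2 and C8 each bear one hydrogen on their new double bond.

Barriers from the reactant at its lowest located minimum, in electronic energy, in the gas phase, on geometries optimised at B3LYP-D3(BJ)/def2-SVP.

-1.5 kcal/mol: by so much this step's barrier moves from M06-2X/def2-TZVP, 11.0 kcal/mol, to ωB97M-V/def2-TZVP, 9.5 kcal/mol.

Of its class 93 steps are computed alike: for them that move has a median of -1.6 kcal/mol, and eight of ten lie between -2.4 kcal/mol and -1.4 kcal/mol: this step lies inside that span.

In eight of ten or more of these steps the class's median, added to the barrier at M06-2X/def2-TZVP, gave the barrier at ωB97M-V/def2-TZVP to within 0.8 kcal/mol: on a next step of the class computed alike allow for that much.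

For this step the sum is 9.4 kcal/mol and the barrier at ωB97M-V/def2-TZVP 9.5 kcal/mol: 0.1 kcal/mol apart, within the allowance; without the median added the miss is 1.5 kcal/mol; this step is itself among the 93 steps counted.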